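I start with what is drawn. The amine is `C[NH:8]CN`. Its reacting nitrogen, N8, bears one hydrogen, a methyl group and an aminomethyl group. The other molecule is `C[CH:3](O)[OH:9]`. Its carbon C3 bears a methyl group, the hydrogen H3 and two hydroxyl groups, and one of those oxygens is O9.

Now the bonds. C3-N8 forms. O9-H3 forms. C3-H3 breaks. C3-O9 breaks. So O9 departs with H3 as water, `O`. What remains is `C[C-:3](O)[N@@H+:8](C)CN`, drawn with a positive charge on N8 and a negative charge on the neighbouring C3, which keeps its methyl group and one hydroxyl group.

Before any number, I note what a forecaster who saw only the structures expected. The forecaster reasoned that nothing in the product steadies the negative carbon well, so the product should lie high above the starting complex. It reasoned that passing a hydrogen from carbon to an oxygen that is itself leaving that carbon should be awkward and costly. On both counts the forecaster expected a very large barrier. The forecaster thought the nitrogen would move in on the carbon ahead of everything else, since that was the only motion it judged to have a natural preference. The hydrogen shift and the loss of oxygen should then come as a second stage, through a single saddle. The forecaster argued that a product so high in energy should give a late transition state.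

Now I walk the path. I fix the conventions once: what follows is electronic energy at B3LYP-D3(BJ)/def2-SVP in the gas phase wherever nothing else is named, with each barrier counted from the complex of the two partners. Also, the bond orders are of Wiberg's kind, in the IAO basis.

My first stop is a point where I want to see all four contacts around C3 side by side. There, at 26% of the stretch of the path in which the bonds change the electronic energy at B3LYP-D3(BJ)/def2-SVP in the gas phase is 64.8 kcal/mol above the complex of the two partners, with C3-N8 at 2.47 Å (bond order 0.10), O9-H3 at 2.05 Å (0.01), C3-H3 at 1.06 Å (0.90), C3-O9 at 2.13 Å (0.50).

Which bond opens the sequence? I commit to this: along the path C3-O9 changes before C3-N8. For the hydrogen's two bonds, along the path O9-H3 and C3-H3 change together. On nitrogen against the hydrogen's arrival at oxygen: the blind forecast that C3-N8 would change before O9-H3 along the path does not hold: along the path C3-N8 lags behind O9-H3.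

Next question: where is the top? The calculation answers that the transition state comes at 40% of the stretch of the path in which the bonds change. The blind forecast that the transition state would be late does not hold: judged by how far the bond changes have come, the transition state is early.

How high is it? The top of this path stands for a barrier of 70.7 kcal/mol in electronic energy above the complex of the two partners at B3LYP-D3(BJ)/def2-SVP in the gas phase. A single-point energy on the same geometries leads to a barrier of 73.0 kcal/mol in electronic energy above the complex of the two partners at ωB97M-V/def2-TZVP//B3LYP-D3(BJ)/def2-SVP in the gas phase. As for the height, the blind forecast of 70.0 kcal/mol for the barrier in electronic energy above the complex of the two partners at B3LYP-D3(BJ)/def2-SVP in the gas phase came out 0.7 kcal/mol too low, which counts as a hit.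

Does the path pause anywhere between the changes? Regarding its shape, the blind forecast that the path would run in two stages does not hold: the path runs in one stage.

I finish at the product end. I look at the water being completed and at the contact between nitrogen and carbon: at 99% of the stretch of the path in which the bonds change the electronic energy at B3LYP-D3(BJ)/def2-SVP in the gas phase is 52.0 kcal/mol above the complex of the two partners, with C3-N8 at 1.94 Å (bond order 0.52), O9-H3 at 1.02 Å (0.69), C3-H3 at 1.79 Å (0.21), C3-O9 at 2.77 Å (0.09).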